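`N#Cc1ccc(-[c:2]2[n:4][n:6][n:1](-c3ccccc3)[n:8]2)cc1`

Study notes on one step. Reading the groups off the drawing: C2 carries a para-cyanophenyl group, N1 carries a phenyl group, and the other three ring nitrogens, N4, N6 and N8, carry no substituent; the step is `N#Cc1ccc(-[c:2]2[n:4][n:6][n:1](-c3ccccc3)[n:8]2)cc1>>N#Cc1ccc([C:2]#[N+:8][N-:1]c2ccccc2)cc1.[N:4]#[N:6]`. As drawn, from left to right, this step is a loss of dinitrogen from a 2-substituted tetrazole to a nitrile imine.

The reactant `N#Cc1ccc(-[c:2]2[n:4][n:6][n:1](-c3ccccc3)[n:8]2)cc1` has a five-membered ring of one carbon and four nitrogens. Going round it: C2, N4, N6, N1, N8, and back to C2. N8 is the ring nitrogen bonded to both C2 and N1. The reactant is drawn with no formal charges.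

The right-hand side has two molecules. `[N:4]#[N:6]` is dinitrogen: N4 and N6 joined by a triple bond, with nothing else on either atom. `N#Cc1ccc([C:2]#[N+:8][N-:1]c2ccccc2)cc1` is the nitrile imine, an open chain of C2, N8 and N1, with the para-cyanophenyl group at the C2 end and the phenyl group at the N1 end. C2-N8 is drawn there as a triple bond, the second carbon-nitrogen triple bond of this molecule besides the one in the cyano group. N8 bears a formal positive charge and N1 a formal negative charge.

Two bonds are gone: C2-N4 breaks and N1-N6 breaks. These are the two ring bonds that tie the N4 and N6 pair to the rest of the ring. No bond is new between atoms that were apart in the reactant.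

The energies are electronic, in the gas phase; each reaction energy is taken between the separate, relaxed molecules of the two sides; only the level of the energy changes: the geometries are those of B3LYP-D3(BJ)/def2-SVP. The reaction energy of this step is 18.7 kcal/mol at M06-2X/def2-TZVP, 24.4 kcal/mol at ωB97M-V/def2-TZVP: the reaction energy shifts by +5.7 kcal/mol. Over 274 counted steps of this class, the same change of level shifts the reaction energy by +3.6 kcal/mol in the median, by +3.0 kcal/mol to +5.4 kcal/mol in eight of ten; this step is among those counted and lies over that span. For a further step in this class, the class's rule gives its reaction energy at ωB97M-V/def2-TZVP as the one at M06-2X/def2-TZVP plus 3.6 kcal/mol, usually to within 1.8 kcal/mol, as far as that span reaches from the median; it is the shift's spread that the margin measures: how near either level comes to the true value is another matter. Applied to this step, the rule turns 18.7 kcal/mol into 22.3 kcal/mol (plus 3.6 kcal/mol); the value computed at ωB97M-V/def2-TZVP is 24.4 kcal/mol; the difference, 2.1 kcal/mol, is outside the margin.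

How often such an estimate holds was counted on some computed cases of the class; for further cases it may hold less often.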